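Question: for the transfer of two hydrogen atoms from `CCCN` to `C=C`, describe the step from its structures and state the barrier and the reaction energy at each level of theory applied to the optimised stationary points.

Answer. The labelled reaction is `[CH2:7]=[CH2:3].C[CH2:8][CH2:5]N>>[CH3:3][CH3:7].C/[CH:8]=[CH:5]\N`. In the amine, C5 carries the amino group and the hydrogen H5. Its neighbour C8 carries a methyl group and the hydrogen H8. The other reactant, ethene, is built from two methylene ends, C3 and C7, with nothing but hydrogen on them. On the product side the former H5 sits on C3 and the former H8 sits on C7. Two bonds therefore break, C5-H5 and C8-H8, and two bonds form, C3-H5 and C7-H8. The C5-C8 bond rises to a double bond, with the methyl and amino groups drawn on the same side of it, and the C3-C7 bond drops to a single bond, which leaves ethane. At the saddle point the reacting atoms C5, H5, C3, C7, H8 and C8 form a ring of six atoms.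

How high is the saddle point above the two reactants, what does the exchange of the double bond return, and how does each number differ from level to level? The convention comes before any value: energies are given in electronic energy at B3LYP-D3(BJ)/def2-SVP in the gas phase, unless something else is named, and a barrier is counted from the separated molecules. The saddle point and the minima on both sides were optimised at that level, and every other level is a single point on those structures.

At the geometry's own level the calculation gives a barrier in electronic energy above the separated molecules at B3LYP-D3(BJ)/def2-SVP in the gas phase that comes to 38.6 kcal/mol. The products lie at a reaction energy in electronic energy between the separate, relaxed molecules of the two sides at B3LYP-D3(BJ)/def2-SVP in the gas phase that comes to -11.8 kcal/mol.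

Next stands the level without the dispersion term, for which one obtains a barrier in electronic energy above the separated molecules at B3LYP/def2-SVP//B3LYP-D3(BJ)/def2-SVP in the gas phase that comes to 43.4 kcal/mol. As for the shift, in electronic energy in the gas phase, the change from B3LYP-D3(BJ)/def2-SVP to B3LYP/def2-SVP//B3LYP-D3(BJ)/def2-SVP raises the barrier, counted from the separated molecules, by 4.8 kcal/mol. The balance of the two sides is a reaction energy in electronic energy between the separate, relaxed molecules of the two sides at B3LYP/def2-SVP//B3LYP-D3(BJ)/def2-SVP in the gas phase that comes to -12.2 kcal/mol.

Two levels with another basis set remain. The first of them yields a barrier in electronic energy above the separated molecules at M06-2X/def2-TZVP//B3LYP-D3(BJ)/def2-SVP in the gas phase that comes to 47.6 kcal/mol. In electronic energy in the gas phase, the change from B3LYP-D3(BJ)/def2-SVP to M06-2X/def2-TZVP//B3LYP-D3(BJ)/def2-SVP raises the barrier, counted from the separated molecules, by 9.0 kcal/mol. Its value for the two sides is a reaction energy in electronic energy between the separate, relaxed molecules of the two sides at M06-2X/def2-TZVP//B3LYP-D3(BJ)/def2-SVP in the gas phase that comes to -9.9 kcal/mol.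

The remaining level has a barrier in electronic energy above the separated molecules at ωB97M-V/def2-TZVP//B3LYP-D3(BJ)/def2-SVP in the gas phase that comes to 48.8 kcal/mol. For the products it finds a reaction energy in electronic energy between the separate, relaxed molecules of the two sides at ωB97M-V/def2-TZVP//B3LYP-D3(BJ)/def2-SVP in the gas phase that comes to -9.4 kcal/mol. Against the starting level, in electronic energy in the gas phase, the change from B3LYP-D3(BJ)/def2-SVP to ωB97M-V/def2-TZVP//B3LYP-D3(BJ)/def2-SVP raises the barrier, counted from the separated molecules, by 10.2 kcal/mol.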